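Question: for the ring closure `C=[C:2]=[N:7][C:9](C)=[C:5](C)C>>C=[C:2]1[N:7]=[C:9](C)[C:5]1(C)C`, what would a reader of the structures alone forecast for the transition state, and what does the calculation give?

The forecaster thought at once of a ring closure in which a chain of four atoms folds onto itself. The chain can be read off the drawing. C2 carries a terminal methylene group and is doubly bonded to N7. N7 is singly bonded to C9, which bears one methyl group. C9 is doubly bonded to C5, which bears two methyl groups. In the product `C=[C:2]1[N:7]=[C:9](C)[C:5]1(C)C` the new bond C5-C2 closes a ring of four atoms. C9-C5 drops to a single bond, C9-N7 rises to a double bond, and N7-C2 drops to a single bond. The methylene group on C2 stays outside the ring.

The forecaster reasoned that the whole event would be the approach of C5 to C2 with a turning of the C5 end. It expected the barrier to be raised because the chain would have to be twisted into a small ring. The forecaster argued that C2 would act as the electrophilic end and C5 as the nucleophilic end, and that this polar character should bring the barrier down. The forecaster assumed that the two methyl groups on C5 might get in the way of the approach, but that they should also push that end toward the reactive geometry. The forecaster judged that the saddle point should lie midway along the path, with the new bond expected to be still long yet partly made.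

Now the calculation, beginning with the geometry. The path has a single stage. The reacting atoms form a ring of four atoms at the saddle point, and the calculation gives a single imaginary frequency of 542i cm-1 there. For the new bond it gives a C5-C2 distance of 2.11 Å at the transition state, to be set beside a C5-C2 distance of 1.54 Å at the product end of the path.

How far have the four bonds changed at that point? A convention is needed here: by bond order is meant the Wiberg bond order in the IAO basis, by charge the IAO charge. The calculation gives a C5-C2 bond order of 0.45 at the transition state, and C5-C2 has made 45% of its change in bond order. Around the rest of the ring it finds a C9-C5 bond order of 1.33, a C9-N7 bond order of 1.36 and an N7-C2 bond order of 1.50.

What do the two ends of the new bond carry? At the start the calculation finds C2 with a charge of 0.21 e at the reactant end of the path and C5 with a charge of -0.01 e. At the saddle point it finds C2 with a charge of 0.18 e at the transition state and C5 with a charge of -0.02 e.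

The energies come next, and their convention is this: barriers are counted from the minimum at the reactant end of the path; unless something else is named they are given in electronic energy, in the gas phase, at B3LYP-D3(BJ)/def2-SVP. The calculation gives a 38.0 kcal/mol barrier in electronic energy above the minimum at the reactant end of the path at B3LYP-D3(BJ)/def2-SVP in the gas phase. For the whole step it gives a reaction energy of -2.6 kcal/mol in electronic energy between the minima at the two ends of the path at B3LYP-D3(BJ)/def2-SVP in the gas phase.

The verdicts can now be taken item by item. On the length of the new bond: the blind forecast of 2.05 Å for C5-C2 at the transition state came out 0.06 Å too short, which counts as a hit. On the place of the saddle point along the path: the blind forecast that the transition state would be central holds: the saddle point is central. On the height of the barrier: the blind forecast of 32.0 kcal/mol for the barrier in electronic energy above the minimum at the reactant end of the path at B3LYP-D3(BJ)/def2-SVP in the gas phase came out 6.0 kcal/mol too low.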